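Let us start with what sits on the reacting atoms, and you can read all of it off the drawing: `CCOC(=O)[N-:7]/[N+:4](C)=[N:2]/C.[CH:1]#[CH:8]>>CCOC(=O)[N:7]1[N:4](C)[N:2](C)[CH:1]=[CH:8]1`. What do you find on the left? The three nitrogens N7, N4 and N2 form a chain. N7 bears the ethoxycarbonyl group, its carbonyl carbon being the direct neighbour, and N7 carries the formal minus charge. N4, in the middle, bears a methyl group and the formal plus charge. N2, at the other end of the chain, bears a methyl group of its own and is drawn with a double bond to N4. And the partner? It is ethyne, `[CH:1]#[CH:8]`, and C1 and C8 each carry one hydrogen and nothing else.

The step drawn here, read from left to right, is a 1,3-dipolar cycloaddition of an azimine to an alkyne.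

Now follow the atoms across the arrow. Which atoms find each other? The two ends of the nitrogen chain meet the two carbons: N2-C1 forms, and N7-C8 forms. Those are the two new bonds, and they close a ring. Does anything break? As drawn, no bond in this step is lost outright. Two bonds change their order. N2-N4 drops to a single bond, and C1-C8 drops to a double bond. Where do the formal charges go? On the right they are gone: N7, N4 and N2 are all neutral as drawn.

Walk round the product, `CCOC(=O)[N:7]1[CH:8]=[CH:1][N:2](C)[N:4]1C`. It holds one ring of five atoms, three nitrogens in a row and two carbons side by side. By labels, N7 is bonded to N4, N4 to N2, N2 to C1, C1 to C8, and C8 to N7. Every group stays on its atom: the ethoxycarbonyl group on N7, a methyl group on N4, a methyl group on N2, and one hydrogen each on C1 and C8. Which carbon goes to which nitrogen, then? Swap C1 and C8 and you draw the same product. The two forming bonds differ at their nitrogen ends: N2 brings a methyl group to its new bond, and N7 brings the ethoxycarbonyl group to its own.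

At B3LYP-D3(BJ)/def2-SVP in the gas phase: electronic energies, counted from the complex of the two partners; a bond's progress is the share made of its change in Wiberg bond order between the path's two ends. 13.7 kcal/mol up to the saddle point, -52.2 kcal/mol from end to end of the path. At the saddle point N2-C1 measures 2.17 Å (bond order 0.33) and N7-C8 measures 2.11 Å (bond order 0.32). The 158 steps of its class, computed alike, have a median of 30% for how far the two forming bonds have come at the saddle point, and eight of ten lie between 28% and 32%; here it is 30% on the mean: this step lies inside that span. Halved at the median of their reaction energies, -51.5 kcal/mol, these steps show a median of 29% at the saddle points of the more downhill half and of 30% in the other half: in this class the two halves do not part clearly; this step is of the more downhill half. Three classes computed alike, in the order of their median reaction energies, each with that median and with the median of how far the bonds have come at its saddle points: this step's own class, 158 steps: -51.5 kcal/mol, 30%; 43 steps of the kind a 4 pi electrocyclic ring closure of a pentadienyl cation: -19.5 kcal/mol, 29%; 44 steps of the kind a loss of carbon dioxide from a 1,3,4-oxathiazol-2-one to a nitrile sulfide: +8.6 kcal/mol, 62%.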